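At the reactant end of the path no bond has started to change, and the whole system is one molecule, `CC(=O)OC[C@@H](C)N(C)C(C)=O`. The step as drawn, with its reacting atoms numbered, is `CC(=O)N(C)[C@H:2](C)[CH2:5][O:9][C:4](C)=[O:1]>>C[C:4]([OH:1])=[O:9].CC(=O)N(C)[C:2](C)=[CH2:5]`. As drawn, from left to right, this step is an ester pyrolysis (syn elimination of an acid from a carboxylic or carbonic ester).

I read the starting material like a bottle label. It is the acetate ester of an amino alcohol whose nitrogen is part of an amide. Two carbons, C5 and C2, link the ester oxygen to that nitrogen. C5 is a methylene carbon: it carries O9, the ester oxygen, and it is bonded to C2. C2 is the stereocentre as drawn, and it bears H2, a methyl group, C5 and the amide nitrogen. That nitrogen carries a methyl group and an acetyl group of its own, so the molecule holds two carbonyl groups, one in the ester and one in the amide. The ester one is the one that reacts: its carbon is C4, which carries a methyl group, and its oxygen is O1. The substituents at the reacting atoms, as drawn, are a methyl group on C4, and a methyl group and the amide nitrogen on C2, while C5 bears nothing but its two hydrogens.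

Now the bookkeeping, atom by atom. H2 has to get from C2 over to O1, so H2-O1 forms and H2-C2 breaks. C5-O9 breaks as well, and that cuts the ester away from the chain. Three other bonds change order: C2-C5 rises to a double bond, O9-C4 rises to a double bond, and C4-O1 drops to a single bond.

Two molecules come out. One is acetic acid, `C[C:4](=[O:9])[OH:1]`, in which C4 carries its methyl group, O9 as the carbonyl oxygen and O1 with the former H2 on it. The two oxygens have swapped roles: the one that held the chain is now the carbonyl oxygen, and the former carbonyl oxygen now holds the hydrogen. The other molecule is the alkene `[CH2:5]=[C:2](C)N(C)C(C)=O`, with C5 as a methylene end and C2 carrying the methyl group and the amide nitrogen. The amide group comes through unchanged, and C2 is no longer a stereocentre. At the saddle point H2, O1, C4, O9, C5 and C2 form a ring of six atoms.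

At B3LYP-D3(BJ)/def2-SVP in the gas phase: electronic energies, counted from the minimum at the reactant end of the path; a bond's progress is the share made of its change in Wiberg bond order between the path's two ends. 47.3 kcal/mol up to the saddle point, +3.1 kcal/mol from end to end of the path. The saddle point has H2-O1 at 1.31 Å (bond order 0.36), H2-C2 at 1.31 Å (bond order 0.46) and C5-O9 at 2.08 Å (bond order 0.32). On the mean the three forming and breaking bonds have come 56% of their way at the saddle point; the 68 steps of its class computed alike show a median of 53%, eight of ten between 50% and 55%: this step lies at the upper edge of that span, within a point of its end. Halved at the median of their reaction energies, +9.2 kcal/mol, these steps show a median of 52% at the saddle points of the less uphill half and of 54% in the other half: 2 points apart, the less uphill half the less far along, but step by step the tie is weak (a correlation of +0.36 between reaction energy and progress; under +0.50): in this class the two halves do not part clearly; this step is of the less uphill half. From class to class: of the 116 classes computed alike, the third whose median reaction energies are the most downhill (-107.7 kcal/mol to -31.9 kcal/mol) has its classes' saddle points at a median of 27%, the middle third 40%, the third at the uphill end (-6.0 kcal/mol to +37.8 kcal/mol) 51%; this step's class, at +9.2 kcal/mol, is of the last third; for related steps textbooks know this direction, the more downhill the earlier the saddle point, as the Hammond postulate. On a next step of this step's class allow for 3 points to either side of the class's median: eight of ten or more of its steps lie within that.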